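`FC(F)(F)[C:8](=[N+:5]=[N-:9])/[CH:3]=[N:7]/c1ccc(Cl)cc1`

Start with what the drawing alone can vouch for. C8 carries the trifluoromethyl group and is bonded to N5, the inner nitrogen of the diazo unit, which bears the formal positive charge; N9, at the terminus of that unit, bears the formal negative one. Next to C8 stands C3, which holds one hydrogen and is double-bonded to N7. N7 in turn carries the chlorophenyl ring. The reaction as drawn is `FC(F)(F)[C:8](=[N+:5]=[N-:9])/[CH:3]=[N:7]/c1ccc(Cl)cc1>>FC(F)(F)[c:8]1[n:5][n:9][n:7](-c2ccc(Cl)cc2)[cH:3]1`. The step drawn here, read from left to right, is a ring closure of an alpha-diazoimine to a 1,2,3-triazole.

Check the right-hand side atom by atom. The drawn product holds a five-membered ring with three nitrogens side by side. N7-N9 is the one new bond, and it forms between the diazo terminus and the imine nitrogen. N7-C3 and C8-N5 drop to single bonds and C3-C8 gains double-bond character. C8 keeps the trifluoromethyl group, N7 keeps the chlorophenyl ring and C3 keeps its hydrogen. A drawing names the bonds that must change, yet it gives neither a distance nor an energy. Those have to come from the calculation.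

Two conventions come with it. To begin, bond orders are Wiberg bond orders in the IAO basis and charges are IAO charges. Next, unless something else is named, barriers are counted from the minimum at the reactant end of the path and given in electronic energy, in the gas phase, at B3LYP-D3(BJ)/def2-SVP. The path has a single stage.

How far apart do N7 and N9 stand on the climb? At 25% of the stretch of the path in which the bonds change, the electronic energy at B3LYP-D3(BJ)/def2-SVP in the gas phase is 5.9 kcal/mol above the minimum at the reactant end of the path, with N7-N9 at 2.37 Å (bond order 0.25). Where does the transition state lie? The transition state is reached at 28% of the stretch of the path in which the bonds change. How much of its change in bond order has N7-N9 made there? At the transition state the forming bond stands at 19% of its change in bond order; under 40% counts as early and over 60% as late, so it is early; the per cent of the stretch measures something else, the place on the way. How high is that transition state? The calculation gives a barrier of 5.9 kcal/mol at B3LYP-D3(BJ)/def2-SVP in the gas phase, in electronic energy, above the minimum at the reactant end of the path, set beside a barrier of 8.4 kcal/mol at ωB97M-V/def2-TZVP//B3LYP-D3(BJ)/def2-SVP in the gas phase, in electronic energy, above the minimum at the reactant end of the path.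

At what point of the stretch has N7-N9 made half of its change? N7-N9 has made half of its change by 64% of the stretch of the path in which the bonds change. And what of N7-N9 past the transition state? At 97% of the stretch of the path in which the bonds change, the electronic energy at B3LYP-D3(BJ)/def2-SVP in the gas phase is 11.7 kcal/mol below the minimum at the reactant end of the path, with N7-N9 at 1.45 Å (bond order 1.13). The path goes on beyond the point at 97% of that stretch: the energy there is still 7.8 kcal/mol above the minimum at the product end of the path. The calculation finds a -19.5 kcal/mol reaction energy at B3LYP-D3(BJ)/def2-SVP in the gas phase, in electronic energy, between the minima at the two ends of the path.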